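Question: for the step `Br[C:1]([CH:8]=[CH2:9])=[CH2:6].FC(F)C[CH:2]=[O:5]>>FC(F)C[C@@H:2]1[CH2:9][CH:8]=[C:1](Br)[CH2:6][O:5]1`, what barrier does each level of theory give on one set of optimised structures, and how far does each stand from the level of those structures?

At the saddle point the reacting atoms form a ring of six atoms, C1, C6, O5, C2, C9 and C8, and the shape is endo. As drawn, from left to right, this step is a hetero-Diels-Alder reaction of a diene with a heterodienophile.

The structures show what has to change. The diene `[CH2:9]=[CH:8][C:1](=[CH2:6])Br` carries the bromine on C1, and its two methylene ends are C6 and C9. The heterodienophile `[O:5]=[CH:2]CC(F)F` offers its aldehyde carbon C2 and the oxygen O5. Two bonds form: C9-C2 and C6-O5. C8-C1 rises to a double bond, while C9-C8 and C1-C6 each drop to a single bond, and so does C2-O5. The bromine stays on C1, and the product `FC(F)C[C@@H]1CC=C(Br)CO1` has a six-membered ring holding one oxygen and five carbons.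

The saddle point and the minima on both sides were optimised at B3LYP-D3(BJ)/def2-SVP in gas phase, and every other level is a single point on those structures. How high is the barrier at each level, and what separates each single point from the level of the geometry?

Unless something else is named, barriers are counted from the separated molecules and given in electronic energy, in the gas phase, at B3LYP-D3(BJ)/def2-SVP. The level of the geometry itself places the step at a 19.6 kcal/mol barrier at B3LYP-D3(BJ)/def2-SVP in the gas phase, in electronic energy, above the separated molecules. Keeping the basis set, the first single point yields a 26.9 kcal/mol barrier at B3LYP/def2-SVP//B3LYP-D3(BJ)/def2-SVP in the gas phase, in electronic energy, above the separated molecules. The second single point on that basis set comes out as a 22.8 kcal/mol barrier at ωB97X-D/def2-SVP//B3LYP-D3(BJ)/def2-SVP in the gas phase, in electronic energy, above the separated molecules. On the other basis set, the calculation arrives at a 21.4 kcal/mol barrier at M06-2X/6-31G(d)//B3LYP-D3(BJ)/def2-SVP in the gas phase, in electronic energy, above the separated molecules.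

Now the two ends of the path. The level of the geometry assigns the step a -30.9 kcal/mol reaction energy at B3LYP-D3(BJ)/def2-SVP in the gas phase, in electronic energy, between the separate, relaxed molecules of the two sides. Next in the same order stands a -25.4 kcal/mol reaction energy at B3LYP/def2-SVP//B3LYP-D3(BJ)/def2-SVP in the gas phase, in electronic energy, between the separate, relaxed molecules of the two sides. The following single point has a -36.5 kcal/mol reaction energy at ωB97X-D/def2-SVP//B3LYP-D3(BJ)/def2-SVP in the gas phase, in electronic energy, between the separate, relaxed molecules of the two sides. The remaining one has a -37.3 kcal/mol reaction energy at M06-2X/6-31G(d)//B3LYP-D3(BJ)/def2-SVP in the gas phase, in electronic energy, between the separate, relaxed molecules of the two sides.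

What remains is the distance of each barrier from the level of the geometry, taken in the same order. At B3LYP-D3(BJ)/def2-SVP, in electronic energy, the D3(BJ) dispersion term lowers the barrier, counted from the separated molecules, by 7.3 kcal/mol. For the next single point, with B3LYP-D3(BJ)/def2-SVP as the reference, ωB97X-D/def2-SVP//B3LYP-D3(BJ)/def2-SVP gives a barrier, counted from the separated molecules, that is 3.2 kcal/mol higher, in electronic energy in the gas phase. For the remaining single point, with B3LYP-D3(BJ)/def2-SVP as the reference, M06-2X/6-31G(d)//B3LYP-D3(BJ)/def2-SVP gives a barrier, counted from the separated molecules, that is 1.8 kcal/mol higher, in electronic energy in the gas phase.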